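What has to be made and what broken in `F/[CH:2]=[CH:6]/[CH:4]=[CH2:1].FC(F)[CH:3]=[O:5]>>FC(F)[C@@H:3]1[C@H:2](F)[CH:6]=[CH:4][CH2:1][O:5]1`? C2-C3 forms, between the fluorine-bearing end of the diene and the carbon of the aldehyde group. C1-O5 forms, between the methylene end of the diene and the aldehyde oxygen. No bond is drawn as breaking outright. C3-O5 drops to a single bond, C2-C6 drops to a single bond and C4-C1 drops to a single bond, while C6-C4 rises to a double bond. The product holds a six-membered ring with O5 in it, the fluorine on C2 and the difluoromethyl group on C3.

The step drawn here, read from left to right, is a hetero-Diels-Alder reaction of a diene with a heterodienophile.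

The saddle point and the minima on both sides were optimised at B3LYP-D3(BJ)/def2-SVP, and every other level named below is a single point on those geometries. At that saddle point the reacting atoms form a ring of six atoms, and its shape is endo, with the difluoromethyl group as the reference. How high is the barrier at the geometry's own level? And how far does that number differ at each of the other levels?

The setting, unless another is named: electronic energy, B3LYP-D3(BJ)/def2-SVP, the gas phase, with a barrier measured from the separated molecules.

What does each move away from the geometry's own level do to this barrier? Take the levels one functional after another. The first of them has a basis set of its own. With B3LYP-D3(BJ)/def2-SVP as the reference, B3LYP/6-31G(d)//B3LYP-D3(BJ)/def2-SVP gives a barrier, counted from the separated molecules, that is 6.5 kcal/mol higher, in electronic energy in the gas phase (this shift includes the effect of dropping the dispersion correction). The next one keeps the basis set of the reference. With B3LYP-D3(BJ)/def2-SVP as the reference, PBE0-D3(BJ)/def2-SVP//B3LYP-D3(BJ)/def2-SVP gives a barrier, counted from the separated molecules, that is 1.8 kcal/mol lower, in electronic energy in the gas phase. The remaining two levels share a basis set with each other. With B3LYP-D3(BJ)/def2-SVP as the reference, M06-2X/def2-TZVP//B3LYP-D3(BJ)/def2-SVP gives a barrier, counted from the separated molecules, that is 6.4 kcal/mol higher, in electronic energy in the gas phase. And the fourth? With B3LYP-D3(BJ)/def2-SVP as the reference, ωB97M-V/def2-TZVP//B3LYP-D3(BJ)/def2-SVP gives a barrier, counted from the separated molecules, that is 6.9 kcal/mol higher, in electronic energy in the gas phase.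

Now the barriers themselves, in the same order of levels. The calculation gives a barrier of 15.5 kcal/mol above the separated molecules, in electronic energy at B3LYP-D3(BJ)/def2-SVP in the gas phase as the reference value. The first single point yields a barrier of 22.0 kcal/mol above the separated molecules, in electronic energy at B3LYP/6-31G(d)//B3LYP-D3(BJ)/def2-SVP in the gas phase. The second has a barrier of 13.7 kcal/mol above the separated molecules, in electronic energy at PBE0-D3(BJ)/def2-SVP//B3LYP-D3(BJ)/def2-SVP in the gas phase. The third shows a barrier of 21.9 kcal/mol above the separated molecules, in electronic energy at M06-2X/def2-TZVP//B3LYP-D3(BJ)/def2-SVP in the gas phase. The fourth returns a barrier of 22.4 kcal/mol above the separated molecules, in electronic energy at ωB97M-V/def2-TZVP//B3LYP-D3(BJ)/def2-SVP in the gas phase.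

What remains to be asked concerns the two ends of the step, `C=C/C=C/F` and `O=CC(F)F` on one side and `FC(F)[C@H]1OCC=C[C@H]1F` on the other. For these ends the reference level has a reaction energy that comes to -32.4 kcal/mol between the separate, relaxed molecules of the two sides, in electronic energy at B3LYP-D3(BJ)/def2-SVP in the gas phase. The first single point yields a reaction energy that comes to -27.0 kcal/mol between the separate, relaxed molecules of the two sides, in electronic energy at B3LYP/6-31G(d)//B3LYP-D3(BJ)/def2-SVP in the gas phase. The second has a reaction energy that comes to -40.4 kcal/mol between the separate, relaxed molecules of the two sides, in electronic energy at PBE0-D3(BJ)/def2-SVP//B3LYP-D3(BJ)/def2-SVP in the gas phase. The third shows a reaction energy that comes to -34.1 kcal/mol between the separate, relaxed molecules of the two sides, in electronic energy at M06-2X/def2-TZVP//B3LYP-D3(BJ)/def2-SVP in the gas phase. The fourth returns a reaction energy that comes to -33.4 kcal/mol between the separate, relaxed molecules of the two sides, in electronic energy at ωB97M-V/def2-TZVP//B3LYP-D3(BJ)/def2-SVP in the gas phase.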